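What the forecaster could see was the structures and the list of bonds that change, and it could see no number of the calculation. The reaction as drawn is `[H]/N=[CH:7]/[C:9](C)(C)[C:6](=O)[O:3]C>>C[C:9](C)=[C:6]=O.[H]/N=[CH:7]/[O:3]C`. The quaternary carbon C9 carries two methyl groups and is bonded to C7, the carbon of the imine, and to C6, the carbon of the ester group. O3 is bonded to C6 in the reactant and to C7 in the product. C7-O3 forms, C9-C7 breaks, C6-O3 breaks, and C9-C6 rises to a double bond, which leaves a ketene on one side and the imine carbon bearing the methoxy group on the other. The reacting atoms O3, C6, C9 and C7 form a ring of four atoms at the transition state.

The forecaster reasoned that a ring this small would make the step a costly shift of an alkoxy group. It reasoned that the electrophilic imine carbon C7 would give the oxygen lone pair a genuine acceptor. It thought that the oxygen could use an in-plane lone pair and so ease the orbital-symmetry penalty. The two methyl groups on C9 should stabilise the developing ketene as C9-C7 stretches. The forecaster judged that neither product would be strongly stabilised relative to the starting ester, and it concluded that the tight arrangement would keep the step costly. The forecaster reasoned that three bonding changes would have to progress together and that the transition state would lie near the middle of the path. It pictured C7-O3 as partly formed and C9-C7 as stretched at that point.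

For what comes next, energies are given in electronic energy at ωB97M-V/def2-TZVP//B3LYP-D3(BJ)/def2-SVP in the gas phase, unless something else is named, and a barrier is counted from the minimum at the reactant end of the path. The path runs in one stage, and its saddle point has a single imaginary frequency of 552i cm-1. The overall balance of the step is a reaction energy of 36.4 kcal/mol in electronic energy between the minima at the two ends of the path at ωB97M-V/def2-TZVP//B3LYP-D3(BJ)/def2-SVP in the gas phase. The climb comes out as a barrier of 83.5 kcal/mol in electronic energy above the minimum at the reactant end of the path at ωB97M-V/def2-TZVP//B3LYP-D3(BJ)/def2-SVP in the gas phase. The blind forecast of 48.0 kcal/mol for the barrier in electronic energy above the minimum at the reactant end of the path at ωB97M-V/def2-TZVP//B3LYP-D3(BJ)/def2-SVP in the gas phase lies 35.5 kcal/mol under the calculated value.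

Now the geometry of the saddle point. One breaking bond shows a C9-C7 distance of 1.52 Å at the reactant end of the path and a C9-C7 distance of 2.08 Å at the transition state. The forecast of 2.08 Å for C9-C7 is exactly the calculated value and counts as a hit. The forming bond shows a C7-O3 distance of 1.34 Å at the product end of the path and a C7-O3 distance of 1.62 Å at the transition state. The forecast of 1.92 Å for C7-O3 is 0.30 Å longer than the calculated value. The other breaking bond shows a C6-O3 distance of 1.35 Å at the reactant end of the path and a C6-O3 distance of 1.60 Å at the transition state.

The bonding at that point needs its own terms: bond orders are Wiberg bond orders in the IAO basis and charges are IAO charges, at B3LYP-D3(BJ)/def2-SVP. The optimised structure carries a C7-O3 bond order of 0.61 at the transition state, a C9-C7 bond order of 0.39 and a C6-O3 bond order of 0.62. Alongside these stands a C9-C6 bond order of 1.21. Measured against the two ends of the path, C7-O3 has made 56% of its change in bond order, C9-C7 has made 59% of its change in bond order, and C6-O3 has made 43% of its change in bond order. The three forming and breaking bonds have made 53% of their change in bond order on average. As for the position of the saddle point along the path, the blind forecast that the transition state would be central holds: the transition state is central.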